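`Br[C:5]#[N+:4][O-:2].FC(F)(F)[N:3]=[CH2:7]`

The ring of atoms in which the bonds change takes in O2, N4, C5, N3 and C7, and the reaction as drawn brings them together: `Br[C:5]#[N+:4][O-:2].FC(F)(F)[N:3]=[CH2:7]>>FC(F)(F)[N:3]1[C:5](Br)=[N:4][O:2][CH2:7]1`. The step drawn here, read from left to right, is a 1,3-dipolar cycloaddition of a nitrile oxide to an imine. The nitrile oxide `[O-:2][N+:4]#[C:5]Br` supplies three of these atoms. Its carbon, C5, carries the bromine atom and is triply bonded to N4; N4 bears a formal positive charge, and the terminal oxygen, O2, bears a formal negative charge. The imine `[CH2:7]=[N:3]C(F)(F)F` supplies the other two atoms through its double bond N3-C7. C7 is a methylene end, and N3 carries the trifluoromethyl group. The product `FC(F)(F)[N:3]1[CH2:7][O:2][N:4]=[C:5]1Br` is one uncharged molecule containing the closed five-membered ring. Two bonds are new on the product side. C5-N3 forms between the bromine-bearing carbon of the nitrile oxide and the imine nitrogen, which places the carbon with the bromine atom directly beside the nitrogen with the trifluoromethyl group. O2-C7 forms between the oxygen of the nitrile oxide and the methylene carbon. No pair of atoms bonded on the reactant side is separated on the product side; what is gone is part of two multiple bonds. C5-N4 drops to a double bond, and N3-C7 drops to a single bond. The formal charges on N4 and O2 are gone as well. The geometries, the harmonic frequencies and the energies all come from one level, B3LYP-D3(BJ)/def2-SVP in the gas phase; throughout this class two molecules become one; the two reaction energies told here are taken between the separate, relaxed molecules of the two sides, as the product side's energy less the reactant side's; free energies are for ideal gases at 298.15 K, each species at 1 atm. The correction of this step is +16.3 kcal/mol: its reaction energy is -42.3 kcal/mol in electronic energy and -26.0 kcal/mol in free energy. +14.1 kcal/mol is the entropy term by itself: two freely moving molecules have become one, which trades translation and rotation for vibration; beside the entropy term stands +2.2 kcal/mol of zero-point energy and thermal enthalpy. Class aside, over 22,021 computed steps in which two molecules become one, none larger than 28 non-hydrogen atoms, around a median of +18.1 kcal/mol, four in five of the corrections lie from +16.1 kcal/mol to +19.7 kcal/mol; without a class to go by, the estimate is the electronic reaction energy plus 18.1 kcal/mol, give or take 2.0 kcal/mol. The margin is too narrow for some kinds of joining, though, whose correction is only about 15 kcal/mol. Counting this class alone, 74 steps give a median correction of +17.5 kcal/mol, four in five between +16.3 kcal/mol and +18.8 kcal/mol; this step lies at the lower end of that range. The class's rule gives a further step's reaction energy in free energy as its electronic reaction energy plus 17.5 kcal/mol, give or take 1.3 kcal/mol (how far that range reaches from its median); it is the correction's spread that the margin measures: how accurate the reaction energy is at this level is another matter. On this step, by the count of molecules alone, -42.3 kcal/mol plus 18.1 kcal/mol gives -24.2 kcal/mol, 1.8 kcal/mol from the computed -26.0 kcal/mol: inside the count's margin of 2.0 kcal/mol. The class's rule on this step: -42.3 kcal/mol plus 17.5 kcal/mol gives -24.8 kcal/mol, 1.2 kcal/mol from the computed -26.0 kcal/mol, inside the class's margin of 1.3 kcal/mol; the nearer estimate is the class's.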